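How high is the barrier for `c12c(-c3ccccc3)c[n:4][n:6]c2n[nH]c1N.c1c([CH2:2][Br:9])ccc(F)c1>>c1([CH2:2][n+:6]2[n:4]cc(c3c2n[nH]c3N)-c2ccccc2)ccc(cc1)F.[Br-:9]`, and how long are the two changing bonds at its transition state?

Let us take this slowly and begin with somebody who sees only the structures. The forecaster's first thought was that the lone pair on N6 should attack C2 from the back and expel bromide. Look at the drawing with that in mind. On the left N6 is bonded to N4, and C2 carries Br9 and a fluorophenyl ring. On the right N6 bears a positive charge and bromide stands alone as an anion. N6-C2 forms and C2-Br9 breaks.

The forecaster reasoned that two neutral molecules must become a cation and an anion here. It argued that only their mutual attraction would pay for that separation. The forecaster thought the benzylic position should help the transition state. It judged bromide a good leaving group, and it thought the para fluorine would have little net effect. The nucleophile was expected to be only moderately good. The forecaster reasoned that N4 and the electron-poor ring should lower the basicity of N6, while the amino group and the pyrazole ring should push density into the system. It also assumed that the two partners would lose some of their binding on reaching the aligned geometry, and that this loss should raise the barrier. For the transition state, the forecaster pictured a well stretched carbon-bromine bond. It expected the forming nitrogen-carbon bond to be fairly advanced.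

Now let us turn to the calculation. In kind, the step is a substitution of halide by a pyridine-type ring nitrogen. The coordinates and energies were produced by OrbMol v2 (a neural network potential). For the energies, values are gas-phase electronic energy, measured from the complex of the two partners, save where noted. Wiberg bond orders and charges stem from GFN2-xTB.

So, how high is it? The reactants face a 33.2 kcal/mol barrier. The blind guess of 23.0 kcal/mol for the barrier lies 10.2 kcal/mol under the calculated value. The barrier rests on a single starting conformer.

Next comes the shape of that saddle point. The geometry around C2 shows an angle N6-C2-Br9 of 167° in the transition structure. How far have the two bonds come? The calculation finds N6-C2 with a bond order of 0.52 at the transition state beside C2-Br9 with a bond order of 0.25. Inside the ring lies N6-N4 with a bond order of 1.40. What about the charge on each partner? The substrate has given up charge at the saddle point, while the fluorobenzyl bromide has taken up charge at the transition state.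

That leaves your question on the lengths. On the bromine side, the optimised structures have C2-Br9 at 1.96 Å at the reactant end and C2-Br9 measuring 2.68 Å in the transition state. The guess of 2.50 Å for C2-Br9 is 0.18 Å shorter than the calculated value. On the nitrogen side, they show N6-C2 measuring 1.47 Å at the end of the path and N6-C2 measuring 1.88 Å in the transition structure. The forecast of 2.05 Å for N6-C2 is 0.17 Å longer than the calculated value. The potential approximates ωB97M-V in def2-TZVPD.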